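`CC(C)C[C:1]1=[CH:5][CH2:7][C:9](C)=[CH:6][CH2:4]1`

As drawn, an isobutyl group sits on C1 and a methyl group on C9, and these two ring carbons stand next to the reacting carbons C4 and C7 respectively: `CC(C)C[C:1]1=[CH:5][CH2:7][C:9](C)=[CH:6][CH2:4]1>>CC(C)C[c:1]1[cH:4][cH:6][c:9](C)[cH:7][cH:5]1.[H][H]`. As drawn, from left to right, this step is a loss of dihydrogen from a cyclohexa-1,4-diene to an arene. The reactant `C[C:9]1=[CH:6][CH2:4][C:1](CC(C)C)=[CH:5][CH2:7]1` is a six-membered carbon ring with two double bonds in it. Those two are C5-C1 and C6-C9, and the four single ring bonds are C4-C6, C4-C1, C9-C7 and C7-C5. C5 and C6 each carry one hydrogen. C4 and C7 are the two ring methylene carbons, para to each other, and each carries two hydrogens, of which one is named here: H4 on C4 and H7 on C7. The product side holds two molecules. One is the arene `C[c:9]1[cH:6][cH:4][c:1](CC(C)C)[cH:5][cH:7]1`, a para-disubstituted benzene, and the other is dihydrogen `[H][H]`. The one new bond is H4-H7, which forms between the two named hydrogens. Two bonds break, H4-C4 and C7-H7, and C4 and C7 each end with the one unnamed hydrogen. In the arene all six ring bonds are drawn as one kind.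
All energies are electronic energies in the gas phase; a reaction energy is the difference between the separate, relaxed molecules of the two sides; the two levels differ in how the energy is computed, not in the structures: the geometries are those of B3LYP-D3(BJ)/def2-SVP. This step's reaction energy reads -1.3 kcal/mol at B3LYP/def2-SVP and 0.0 kcal/mol at B3LYP-D3(BJ)/def2-SVP; the shift is +1.3 kcal/mol. For this class (117 counted steps), the shift has its median at +1.3 kcal/mol; +1.2 kcal/mol to +1.9 kcal/mol holds eight of ten; this step is among those counted and lies inside that span. With a further step of this class in hand, the class's rule gives that step's reaction energy at B3LYP-D3(BJ)/def2-SVP as the one at B3LYP/def2-SVP plus 1.3 kcal/mol, usually to within 0.6 kcal/mol, as far as that span reaches from the median; it is the shift's spread that the margin measures: how near either level comes to the true value is another matter. Worked on this step, -1.3 kcal/mol plus 1.3 kcal/mol makes 0.0 kcal/mol: the value at B3LYP-D3(BJ)/def2-SVP, to the tenth.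

How often such an estimate holds was counted on some computed cases of the class; for further cases it may hold less often.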